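In `[F:5][C:8][F:3].CC(C)(c1cccc(Cl)c1)[C:6]#[CH:1]>>CC(C)(c1cccc(Cl)c1)[C:6]1=[CH:1][C@@:8]1([F:5])[F:3]` two bonds have to be made, C8-C1 and C8-C6, and none has to be broken. The step drawn here, read from left to right, is an addition of a singlet carbene to an alkyne (a cyclopropene forms). The carbene partner is difluorocarbene: a single carbon, C8, with two fluorine atoms, F5 and F3, and nothing else attached. As drawn, C8 has two bonds and carries no hydrogen. The other partner is a terminal alkyne. Its end carbon, C1, bears the one alkyne hydrogen, and its inner carbon, C6, is joined to C1 by the triple bond. Beyond the triple bond, C6 has a single substituent, a quaternary carbon. That carbon bears two methyl groups and an aromatic ring, and it has no hydrogen of its own. The aromatic ring is a six-membered benzene ring with one chlorine atom, placed meta to the ring carbon that is attached to the quaternary carbon. The two ends of the triple bond thus differ as drawn: C1 has a hydrogen, and C6 has a carbon substituent. Both partners are neutral, and the drawn structures carry no formal charge. The methyl groups and the aromatic ring have no bond that changes in this step. C8 adds across the triple bond, and C1-C6 drops from a triple to a double bond. New in the product is a three-membered ring of C1, C6 and C8, a cyclopropene with its double bond between C1 and C6. C8 is now a saturated ring carbon bearing F5 and F3, C1 retains its hydrogen, and C6 retains the quaternary carbon. The geometries come from B3LYP-D3(BJ)/def2-SVP; the barriers, electronic energies in the gas phase, count from the separated molecules. At B3LYP/def2-SVP this step's barrier is 10.1 kcal/mol, at B3LYP-D3(BJ)/def2-SVP 5.7 kcal/mol: a move by -4.4 kcal/mol. Among the 30 steps of its class computed alike the median move is -4.9 kcal/mol; between -5.3 kcal/mol and -4.3 kcal/mol lie eight of ten: this step lies inside that span. For a next step of this class computed alike: add the class's median to the barrier at B3LYP/def2-SVP and allow for 0.6 kcal/mol: in eight of ten or more of these steps the sum lay that near the barrier at B3LYP-D3(BJ)/def2-SVP. For this step the sum is 5.2 kcal/mol and the barrier at B3LYP-D3(BJ)/def2-SVP 5.7 kcal/mol: 0.5 kcal/mol apart, within the allowance; without the median added the miss is 4.4 kcal/mol; this step is one of the 30 steps counted.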